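Start with the groups that sit on the reacting atoms, as the two partners are drawn: `C=C[C:4]#[N+:2][O-:6].COC(=O)[C:8]1=[CH:1]CCC1=O>>C=C[C:4]1=[N:2][O:6][C@@H:1]2CCC(=O)[C@:8]12C(=O)OC`. On the left you have a nitrile oxide. C4 carries a vinyl group and is joined to N2 by a triple bond; N2 bears the formal positive charge, and O6, at the end of the chain, bears the formal negative one. On the right you have a five-membered carbon ring with one carbon-carbon double bond, C8-C1. Count the ring: C8, C1, two methylene carbons and the ketone carbon, which closes the ring back onto C8.

What sits on C8? A methyl ester group, and next to it in the ring the ketone carbon. What sits on C1? One hydrogen and a ring methylene. So the two alkene carbons differ: C8 bears no hydrogen, and C1 bears one.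

Which way round does the nitrile oxide add? Read the product. C4 is bonded to C8, the carbon with the ester group, and O6 is bonded to C1, the carbon with the hydrogen. C4-C8 and O6-C1 form in the same step. A new five-membered ring closes through C4, N2, O6, C1 and C8, and it shares the edge C8-C1 with the old carbon ring. C8 is now a quaternary carbon that holds the ester group, the ketone carbon, C1 and C4.

What becomes of the multiple bonds? C4-N2 drops to a double bond, and C8-C1 drops to a single bond. N2 and O6 bear no formal charge in the product. The vinyl group stays on C4, and the ketone and the ester group stay as drawn. In the calculation a carbonyl group conjugated with the C8-C1 double bond lies s-cis to that bond at the transition state, and the reacting atoms form a ring of five atoms there.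

No structure was relaxed in a solvent: each number there rests on single points at the gas-phase geometries and is set against the gas phase; energies are electronic, at B3LYP-D3(BJ)/def2-SVP, the barrier counted from the complex of the two partners; 0.5 kcal/mol or less counts as about the same. The calculation gives this step a barrier of 15.3 kcal/mol in the gas phase. With the conductor-like model, acetonitrile lowers the barrier by 0.2 kcal/mol; toluene lowers it by 0.1 kcal/mol: both count as about the same as in the gas phase. With SMD, acetonitrile raises the barrier by 0.3 kcal/mol; toluene raises it by 0.7 kcal/mol: the first counts as about the same as in the gas phase. For toluene SMD leaves the barrier 0.8 kcal/mol above the conductor-like model's, the larger of the two gaps between the models. By charge is meant the IAO charge. The labelled atoms are C4, N2 and O6 of the nitrile oxide and C8 and C1 of the ring alkene: at them C4-C8 and O6-C1 form, C4-N2 drops to a double bond and C8-C1 drops to a single bond, while N2-O6 is drawn single on both sides. At the transition state the labelled atoms bear about as much charge, signs aside, as at the reactant end of the path. Of every 100 steps computed alike whose labelled atoms bear about as much charge, signs aside, at the transition state, acetonitrile in the conductor-like model lowers the barrier in 51, leaves it about the same in 33 and raises it in 16: this step is one of the 33 with about the same barrier; in SMD acetonitrile leaves this step's barrier about the same.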